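Groups at the reacting atoms, read off `COC(=O)c1ccc([C:6]2=[C:4](Cl)[C:3](=O)[C:2](=[O:8])[N:9]2C)cc1>>COC(=O)c1ccc(/[C:6]([C:4](Cl)=[C:3]=O)=[N:9]\C)cc1.[C-:2]#[O+:8]`: N9 carries a methyl group, C6 carries a benzene ring with a methyl ester group para to the ring bond, C4 carries chlorine, C3 carries a ketone oxygen, and C2 carries O8 as a carbonyl oxygen.

As drawn, from left to right, this step is a loss of carbon monoxide from a pyrrole-2,3-dione to an imidoylketene.

The reactant `COC(=O)c1ccc([C:6]2=[C:4](Cl)[C:3](=O)[C:2](=[O:8])[N:9]2C)cc1` is one five-membered ring, going round as N9, C2, C3, C4, C6 and back to N9. C4-C6 is the double bond of the ring, and it joins the chlorine-bearing carbon to the aryl-bearing carbon. C2 and C3 are neighbouring carbonyl carbons; C2 is also bonded to N9, an amide link, and C3 is also bonded to C4. N9 has three bonds to carbon: C2, C6 and its methyl group. The aryl ring, its ester group and the methyl group on N9 stay as drawn on both sides, and the chlorine stays on C4.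

Two bonds break, and they are the two ring bonds at C2: N9-C2 breaks and C2-C3 breaks. C2 and O8 end up as `[C-:2]#[O+:8]`, carbon monoxide: C2-O8 rises to a triple bond, with a formal minus charge on C2 and a formal plus charge on O8. The remaining atoms make up `C/[N:9]=[C:6](/[C:4](Cl)=[C:3]=O)c1ccc(C(=O)OC)cc1`, where N9, C6, C4 and C3 form an open chain in that order. N9-C6 rises to a double bond, an imine carrying the methyl group on N9 and the aryl ring on C6. C4-C6 drops to a single bond. C3-C4 rises to a double bond, and C3 keeps its oxygen by a double bond of its own, which gives the ketene, with C4 bearing chlorine and the imine carbon C6.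

B3LYP-D3(BJ)/def2-SVP for energies, geometries and harmonic frequencies alike, an ideal gas at 298.15 K and 1 atm; in this class one molecule passes through the saddle point, and barriers count from the reactant at its lowest located minimum.

A Gibbs free energy of activation adds to the electronic barrier the changes in zero-point energy, thermal enthalpy and, times minus the temperature, entropy.

50.4 kcal/mol in electronic energy, 45.2 kcal/mol in free energy: a correction of -5.2 kcal/mol.

One molecule keeps its translation and nearly all its rotation: the entropy term alone comes to -2.4 kcal/mol.

In the 176 reactions counted for this class the median correction is -4.8 kcal/mol, four in five from -5.5 kcal/mol to -4.2 kcal/mol; here it lies inside that range.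

Among these reactions a correction of -4.8 kcal/mol brought the electronic barrier to the one in free energy, within a margin of 0.7 kcal/mol, in at least four cases in five.

50.4 kcal/mol less 4.8 kcal/mol leaves 45.6 kcal/mol; computed: 45.2 kcal/mol; the gap, 0.4 kcal/mol, lies inside the margin.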